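The reaction as drawn is `C1c2n(CC[N:3]1Cc1ccc(cc1)OC)cc(O)c(=O)c2.[CH2:7](C=C)[Br:5]>>C=C[CH2:7][N@@+:3]1(Cc2ccc(OC)cc2)CCn2cc(O)c(=O)cc2C1.[Br-:5]`. What sits on the reacting atoms? In the substrate N3 carries three carbon neighbours: a methylene bearing the methoxy-substituted benzene ring, and two methylene carbons of its own six-membered ring. In the allyl bromide C7 carries Br5, two hydrogens and the vinyl group. In the products N3 has four carbon neighbours and a formal positive charge, and Br5 stands alone as bromide. So N3-C7 forms and C7-Br5 breaks. What happens here is a displacement of halide from an alkyl halide by a tertiary amine.

How high is the barrier of this step, and what has to be known before any such figure is believed? Which kind of energy does it quote, and what is its zero? A height needs a convention: the scale is gas-phase electronic energy, from the isolated molecules, save where noted. Both geometries and energies stem from OrbMol v2, a neural network potential. The saddle point of this step shows a barrier that comes to 24.4 kcal/mol in electronic energy above the separated molecules. The path started from one initial conformer.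

Is a bare electronic figure enough for a sceptic? The next kind to ask for is free energy, and one term in it needs a definition. The treatment of low modes after Grimme places each vibration's entropy between that of a harmonic oscillator and that of a free rotor, the softer the vibration the closer to the rotor, while zero-point energy and enthalpy stay harmonic. With that treatment the calculation shows a barrier that comes to 39.2 kcal/mol in free energy (1 atm, 298 K, low modes treated after Grimme) above the separate molecules. The barrier measured from the isolated molecules goes up by 14.8 kcal/mol as free energy is used instead of electronic energy.

What remains is the zero itself: what does the same saddle point read when the two partners are taken as a pair? Here the saddle point shows a barrier that comes to 31.6 kcal/mol in electronic energy above the complex of the two partners. The electronic barrier is 7.2 kcal/mol higher from the complex of the two partners than from the separate molecules. For free energy the computed figure is a barrier that comes to 33.2 kcal/mol in free energy above the partners' complex. The potential approximates ωB97M-V/def2-TZVPD.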